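Which bonds change in the step `[H]/[N:8]=[C:3](\C)[C:1](=O)[O:5]N>>C[C:3]1([O:5]N)[NH:8][C:1]1=O`, and between which labelled atoms? The reacting atoms C1, O5, C3 and N8 form a ring of four atoms at the saddle point. The bonds that change in this step: a carbon-nitrogen bond forms, a carbon-oxygen bond forms, a carbon-oxygen bond breaks and a carbon-nitrogen double bond becomes a single bond; the members of its class, steps that start from one molecule, drawn from a public data set and recomputed here, share this pattern. Membership goes by the changing bonds and by which of them share an atom, not by what else the molecule bears; the largest member has 9 non-hydrogen atoms. The reactant is an open-chain molecule with seven non-hydrogen atoms. N8 is an imine nitrogen that bears one hydrogen and is joined by a double bond to C3. C3 also bears a methyl group and is joined to C1. C1 is a carbonyl carbon whose second oxygen, O5, is joined to it by a single bond, and O5 bears an amino group. In the step, C1-O5 breaks and C3-O5 forms, which places O5 on the other carbon. C1-N8 forms, and C3-N8 drops to a single bond. The product, `C[C:3]1([O:5]N)[NH:8][C:1]1=O`, holds a new three-membered ring of C1, C3 and N8. In that ring C3 bears the methyl group and O5 with its amino group, N8 bears one hydrogen, and C1 bears the carbonyl oxygen alone. In this class one molecule passes through the saddle point; its barriers here are measured from the minimum at the reactant end of the path, at B3LYP-D3(BJ)/def2-SVP, gas phase, on that level's own geometries and harmonic frequencies. The zero-point energy is the vibrational energy left at absolute zero; the saddle point's share less the starting point's is added to the electronic barrier. The electronic barrier of this step, 78.2 kcal/mol, becomes 75.2 kcal/mol with zero-point energy: the correction amounts to -3.0 kcal/mol. Over 64 counted steps of the class: a median correction of -2.2 kcal/mol, -3.2 kcal/mol to -1.3 kcal/mol for four in five; this step's correction lies inside that range. With only the electronic barrier of a further step in hand: take off 2.2 kcal/mol, keep 1.0 kcal/mol as margin; at least four of five counted steps lay inside. 78.2 kcal/mol less 2.2 kcal/mol leaves 76.0 kcal/mol; computed: 75.2 kcal/mol; the gap, 0.8 kcal/mol, lies inside the margin.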